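`C[C:8]1=[NH+:7][N-:5]C[C@@H:3]1[C:4](=O)O`

Let us start with the two bonds that matter on the board: N5-C4 forms and C4-C3 breaks. We write the reactant as `C[C:8]1=[NH+:7][N-:5]C[C@@H:3]1[C:4](=O)O` and the product as `C[C:8]1=[CH:3]C[N:5]([C:4](=O)O)[NH:7]1`.

What do the drawings tell us? In the reactant we have a ring of five atoms. C3 carries the carboxylic acid group through its carbon C4, and C3 is joined to C8, the carbon that bears the methyl group. C8 is drawn with a double bond to N7, which carries a hydrogen and a formal positive charge. N7 is bonded to N5, which carries the formal negative charge, and a methylene group links N5 back to C3. In the product the acid group stands on N5, both formal charges are gone, N7 keeps its hydrogen, and the ring is still there.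

The double bond moves as well. N7-C8 drops to a single bond. C8-C3 rises to a double bond. So the acid carbon C4 travels from C3 to N5, across the methylene carbon that sits between them. We count the atoms involved in that hop: C3, the methylene carbon, N5 and C4. The reacting atoms form a ring of four atoms at the transition state.

Now our questions. How high is the barrier for such a migration? Where on the path does the transition state lie? How far from C3 and from N5 does C4 stand on the way up, and on the way down?

We need conventions to talk about this, so let us write them in the corner: energies are given in electronic energy at B3LYP-D3(BJ)/def2-SVP in the gas phase, unless something else is named, and a barrier is counted from the minimum at the reactant end of the path. Also, bond orders are Wiberg bond orders in the IAO basis and charges are IAO charges.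

We walk along the path from the reactant end, and we keep our eyes on C4 and its two partners, C3 and N5. The calculation gives us a look on the reactant side of the path: 25% into the stretch of the path in which the bonds change, the electronic energy at B3LYP-D3(BJ)/def2-SVP in the gas phase stands at 32.7 kcal/mol above the minimum at the reactant end of the path; N5-C4 is 2.10 Å long (bond order 0.32), C4-C3 is 1.89 Å long (0.60).

Where is the top from there? According to the calculation, the transition state lies at 31% of the stretch of the path in which the bonds change. In terms of the bonds, judged by how far the bond changes have come, the transition state is central.

Do the changes come in separate episodes? The calculation says that along the path the bonds change in one stage. For each of the two bonds we can note its own midpoint. C4-C3 reaches half of its change at 32% of the stretch of the path in which the bonds change. N5-C4 reaches half of its change at 42% of that stretch.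

Next we look beyond the top, again at the two distances from C4 and at the energy. The calculation gives the following position: 50% into the stretch of the path in which the bonds change, the electronic energy at B3LYP-D3(BJ)/def2-SVP in the gas phase stands at 22.5 kcal/mol above the minimum at the reactant end of the path; N5-C4 is 1.76 Å long (bond order 0.72), C4-C3 is 2.26 Å long (0.16).

That leaves the height of the pass. For the path itself the calculation gives a 34.2 kcal/mol barrier in electronic energy above the minimum at the reactant end of the path at B3LYP-D3(BJ)/def2-SVP in the gas phase. With the energy evaluated again on the same geometries, the calculation gives a 30.9 kcal/mol barrier in electronic energy above the minimum at the reactant end of the path at ωB97M-V/def2-TZVP//B3LYP-D3(BJ)/def2-SVP in the gas phase.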